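`C[CH:3]=[N+:1]=[N-:2].N#CC[C:9]#[CH:8]>>C[C@@H:3]1[N:1]=[N:2][CH:8]=[C:9]1CC#N`

`[CH2:3]=[N+:1]=[N-:2].N#CC[C:9]#[CH:8]>>N#CC[C:9]1=[CH:8][N:2]=[N:1][CH2:3]1`

Read from left to right, both reactions drawn here are of one class: each is a 1,3-dipolar cycloaddition of a diazo compound to an alkyne.

The alkyne is identical in the methyl member and the hydrogen member: a terminal alkyne in which C8 carries hydrogen and C9 carries a methylene that bears the cyano group. The diazo unit is also common to both: C3 is bonded to the central N1 and N1 to the terminal N2, with a formal positive charge on N1 and a formal negative charge on N2. In both reactions two bonds form, C3-C9 and N2-C8, and no bond is drawn as breaking. C3-N1 drops to a single bond, and C9-C8 drops to a double bond. The one group that is changed sits on C3, an atom that gains a bond: the methyl member has a methyl group there, and the hydrogen member has a hydrogen. Each product is a five-membered ring of C3, N1, N2, C8 and C9, with double bonds between N1 and N2 and between C8 and C9. In the product of the methyl member, C3 carries the methyl group and one hydrogen and is drawn as a stereocentre; in that of the hydrogen member, C3 is a ring methylene.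

Both members' barriers are counted from the separated molecules; no structure is optimised anew in the solvent model: the geometries are the gas-phase ones; the barriers are told in electronic energy, all of them at B3LYP-D3(BJ)/def2-SVP; at 1.0 kcal/mol or less a gap counts as too close to call. In the gas phase the calculation gives 8.9 kcal/mol for the methyl member and 11.5 kcal/mol for the hydrogen member; the methyl member's is the lower by 2.6 kcal/mol. The methyl member's barrier stands at 11.2 kcal/mol and the hydrogen member's at 13.7 kcal/mol in a conductor-like polarizable continuum model of acetonitrile: the two lie 2.5 kcal/mol apart, and the methyl member has the lower barrier. The barriers move by +2.3 kcal/mol for the methyl member and by +2.2 kcal/mol for the hydrogen member between the gas phase and the conductor-like model of acetonitrile; taken as the hydrogen member's barrier less the methyl member's, the gap is +2.6 kcal/mol in the gas phase and +2.5 kcal/mol in the conductor-like model of acetonitrile, a move of 0.1 kcal/mol. With 326 pairs of 312 reactions of this class counted, barriers move by 1.5 kcal/mol in the median, gaps by 0.6 kcal/mol, each taken without its sign; in eight of ten pairs the gap moves by 1.4 kcal/mol at most; counted over the 225 pairs whose gap is called in the gas phase: the same order in the conductor-like model of acetonitrile in 203, the other order in 1, too close to call in 21; this pair is one of those counted. Should a further pair of this class come up, the gap in the conductor-like model of acetonitrile is estimated as the gap in the gas phase, plus or minus 1.4 kcal/mol in eight cases of ten; against a gap's 0.6 kcal/mol, a barrier's own median move is 1.5 kcal/mol: twice as much or more; the 1.4 kcal/mol comes from the spread of the gaps' moves and holds nothing of the error of the continuum model. The gap of this pair moves by 0.1 kcal/mol, which lies within the 1.4 kcal/mol of eight in ten; the pair's order holds: the methyl member has the lower barrier in the gas phase and in the conductor-like model of acetonitrile.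

How often such an estimate holds was counted on some computed cases of the class; for further cases it may hold less often.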